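`N#C[C:3](C#N)([C:6]#[N:7])[SiH3:8]`

The central carbon C3 carries a silyl group and three cyano groups, and one of these cyano groups is labelled C6 and N7. The reaction as drawn is `N#C[C:3](C#N)([C:6]#[N:7])[SiH3:8]>>N#C[C:3](C#N)=[C:6]=[N:7][SiH3:8]`. The step drawn here, read from left to right, is a 1,3 shift of silicon from carbon to nitrogen in alpha-silyl nitriles. The silicon Si8 is bonded to C3 on the left and to N7 on the right, so Si8-C3 breaks and Si8-N7 forms in the same step. C3-C6 gains double-bond character, and C6-N7 is drawn triple on the left and double on the right.

From these structures the forecaster reasoned that the three cyano groups would make C3 willing to give up the silyl group. It reasoned that silicon would favour a bond to nitrogen over a bond to carbon. It thought that the C3-C6 double bond of the product would gain from conjugation with the two remaining cyano groups. The forecaster concluded that the step should run downhill. The forecaster pictured silicon bridging C3 and N7. It reasoned that silicon would expand its coordination readily and would tolerate long partial bonds. It expected some cost from bending the cyano group toward silicon and from an acute angle at silicon.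

Here the level is ωB97M-V/def2-TZVP//B3LYP-D3(BJ)/def2-SVP in the gas phase, energies are told in electronic energy and a barrier is measured from the reactant at its lowest located minimum, save where something else is named. The calculation finds a barrier of 37.1 kcal/mol above the reactant at its lowest located minimum, in electronic energy at ωB97M-V/def2-TZVP//B3LYP-D3(BJ)/def2-SVP in the gas phase. The blind forecast of 22.0 kcal/mol for the barrier in electronic energy above the reactant at its lowest located minimum at ωB97M-V/def2-TZVP//B3LYP-D3(BJ)/def2-SVP in the gas phase proved 15.1 kcal/mol too low.

This figure is one of several that describe the same saddle point. Going on through the kinds of energy, the first stop is a barrier of 36.4 kcal/mol above the reactant at its lowest located minimum, in electronic energy with zero-point energy at ωB97M-V/def2-TZVP//B3LYP-D3(BJ)/def2-SVP in the gas phase. The second stop is a barrier of 36.2 kcal/mol above the reactant at its lowest located minimum, in enthalpy at ωB97M-V/def2-TZVP//B3LYP-D3(BJ)/def2-SVP in the gas phase. The free energy of activation is the difference in free energy between the saddle point and the reactant, the quantity that enters a rate expression. For this step the computed value is a barrier of 35.5 kcal/mol above the reactant at its lowest located minimum, in free energy (harmonic, 1 atm) at ωB97M-V/def2-TZVP//B3LYP-D3(BJ)/def2-SVP in the gas phase. A different handling of the soft vibrations yields a barrier of 35.8 kcal/mol above the reactant at its lowest located minimum, in free energy (low modes after Grimme, 1 atm) at ωB97M-V/def2-TZVP//B3LYP-D3(BJ)/def2-SVP in the gas phase. Moving the standard state gives a barrier of 35.5 kcal/mol above the reactant at its lowest located minimum, in free energy (harmonic, 1 M) at ωB97M-V/def2-TZVP//B3LYP-D3(BJ)/def2-SVP in the gas phase and a barrier of 35.8 kcal/mol above the reactant at its lowest located minimum, in free energy (low modes after Grimme, 1 M) at ωB97M-V/def2-TZVP//B3LYP-D3(BJ)/def2-SVP in the gas phase.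

The count also has a starting point of its own at the near end of the path, and from there the calculation has a barrier of 37.1 kcal/mol above the minimum at the reactant end of the path, in electronic energy at ωB97M-V/def2-TZVP//B3LYP-D3(BJ)/def2-SVP in the gas phase.

The step ends in a -9.1 kcal/mol reaction energy between the minima at the two ends of the path, in electronic energy at ωB97M-V/def2-TZVP//B3LYP-D3(BJ)/def2-SVP in the gas phase. Taken species by species, it has a -9.1 kcal/mol reaction energy between the reactant and the product, each at its lowest located minimum, in electronic energy at ωB97M-V/def2-TZVP//B3LYP-D3(BJ)/def2-SVP in the gas phase. The optimisation method itself yields a -13.2 kcal/mol reaction energy between the minima at the two ends of the path, in electronic energy at B3LYP-D3(BJ)/def2-SVP in the gas phase. The blind forecast of -14.0 kcal/mol for the reaction energy in electronic energy between the reactant and the product, each at its lowest located minimum at ωB97M-V/def2-TZVP//B3LYP-D3(BJ)/def2-SVP in the gas phase proved 4.9 kcal/mol too low.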